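Read off the drawing, the groups at the reacting atoms: `CC(C)(C)O/[C:5](=[CH:4]/[CH:1]=[N:2]/C)[CH3:3]>>CC(C)(C)O[C:5](/[CH:4]=[CH:1]\[NH:2]C)=[CH2:3]`. C5 carries a tert-butoxy group through its oxygen, along with the methyl carbon C3, and it is double-bonded to C4. N2 carries a methyl group of its own and is double-bonded to C1. C4 and C1 each bear one hydrogen, and a single bond joins them. As drawn, from left to right, this step is a [1,5] sigmatropic shift of hydrogen from a methyl group, cis to the imine carbon and facing the lone pair of nitrogen, to the nitrogen of a 1-azadiene, giving a dienamine. The atom that shifts is H3, one of the three hydrogens on C3. Five heavy atoms in a row, C3, C5, C4, C1 and N2, link the carbon that gives up H3 to the nitrogen that takes it. The H3-C3 bond breaks and the H3-N2 bond forms. C5-C4 drops to a single bond, and C1-N2 drops to a single bond. C3-C5 rises to a double bond, and C4-C1 rises to a double bond. In the product, `[CH2:3]=[C:5](/[CH:4]=[CH:1]\[NH:2]C)OC(C)(C)C`, C3 is a methylene end on C5, N2 bears the former H3 beside its methyl group, and C5 and N2 stand cis across C4-C1. Counted from the reactant at its lowest located minimum: electronic energies, gas phase, geometries from B3LYP-D3(BJ)/def2-SVP throughout. From B3LYP-D3(BJ)/def2-SVP to ωB97M-V/def2-TZVP this step's barrier goes from 25.5 kcal/mol to 30.0 kcal/mol: by +4.5 kcal/mol. The median move among 193 steps of its class computed alike is +4.1 kcal/mol; the middle eight tenths reach from +3.4 kcal/mol to +4.7 kcal/mol: this step lies inside that span. The barrier at ωB97M-V/def2-TZVP of a next step computed alike is estimated by its barrier at B3LYP-D3(BJ)/def2-SVP with the class's median added, give or take 0.7 kcal/mol: in the class itself that held for eight of ten or more of the steps. Left as they are, this step's two barriers are 4.5 kcal/mol apart; adding the median gives 29.6 kcal/mol and leaves 0.4 kcal/mol: within the allowance. The 193 steps counted include this step.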